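A: Take the drawn step, `c1ccc(c(Cl)c1)C[N:7](Cc1nnc(-c2ccco2)o1)C.[CH3:8][Br:2]>>c1(C[N+:7](C)([CH3:8])Cc2ccccc2Cl)nnc(-c2ccco2)o1.[Br-:2]`. N7 bears a methyl group, a methylene joined to an oxadiazole ring that carries a furan ring, and a methylene joined to a chlorophenyl ring. C8 is a methyl carbon with Br2 on it. Call the molecule with N7 the substrate and the one with C8 the bromomethane.

B: Which bonds change?

A: N7-C8 forms and C8-Br2 breaks. In the product N7 carries four carbon groups and a positive charge, and Br2 stands alone as bromide. The drawing shows an SN2 attack on an alkyl halide by a tertiary amine.

B: What would one expect of the barrier from these structures?

A: The forecaster expected the separation of charge to be poorly rewarded here. The forecaster reasoned that the oxadiazole arm and the chlorobenzyl arm would both weaken N7 as a nucleophile. It thought the large polarizable framework would help the developing cationic centre. It judged that these effects would partly cancel. It reasoned that bringing two molecules together would add a further cost in free energy.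

B: And the geometry at the saddle point?

A: The forecaster expected C8-Br2 to be stretched there because considerable ionization would be needed. It expected N7-C8 to be fairly short but above its final length.

B: What does the calculation show?

A: The optimised saddle point has 1.95 Å for N7-C8 and 2.48 Å for C8-Br2 in the transition structure, with an angle N7-C8-Br2 of 176° at the saddle. Beside these stand a C8-Br2 distance of 1.94 Å at the start of the path and an N7-C8 distance of 1.50 Å in the path's last minimum. On the forming bond, the blind guess of 2.05 Å for N7-C8 in the transition structure lay 0.10 Å too long. The guess of 2.50 Å for C8-Br2 turned out 0.02 Å too long. GFN2-xTB yielded the Wiberg bond orders and the charges.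

B: What are the bond orders?

A: The same structure carries a bond order of 0.38 for N7-C8 at the saddle point and a bond order of 0.55 for C8-Br2.

B: Which partner gives electrons?

A: The substrate has given up charge at the transition state, and the bromomethane has taken up charge at the saddle point.

B: How high does the barrier lie?

A: Counting starts at the isolated molecules, with gas-phase free energy (298 K, 1 atm, Grimme's treatment of low modes), except where stated. A neural network potential named OrbMol v2 provided both energies and geometries. The climb comes out as a 38.1 kcal/mol barrier. The blind guess of 29.0 kcal/mol for the barrier ended up 9.1 kcal/mol too low. The barrier is that of a single initial conformer. The potential approximates ωB97M-V in def2-TZVPD.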